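Take this reaction and read its structures before anything else: `COc1ccc([C:8](=O)[O:6]/[CH:9]=[CH:7]\[CH:4]=[N:3]\C)cc1>>COc1ccc([C:8](=O)[N:3](C)/[CH:4]=[CH:7]\[CH:9]=[O:6])cc1`. On the left, O6 is bonded to two carbons. One is the carbonyl carbon C8, which carries a benzene ring with a methoxy group at the position opposite. The other is the alkene carbon C9. From C9 the chain runs through C7 to C4, and C4 is doubly bonded to N3, which carries a methyl group. What has to change? N3-C8 forms and O6-C8 breaks. C9-O6 rises to a double bond, and C4-C7 rises to a double bond. N3-C4 drops to a single bond, and C7-C9 drops to a single bond.

The step drawn here, read from left to right, is a 1,5-shift of an acyl group from oxygen to nitrogen.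

How high is the saddle point between these two ends? And how many correct numbers can you quote for that one saddle point? Let us go through them in turn.

Barriers are counted from the reactant at its lowest located minimum; unless something else is named they are given in electronic energy, in the gas phase, at ωB97M-V/def2-TZVP//B3LYP-D3(BJ)/def2-SVP. The bare electronic energy is your starting point, and for this step the calculation finds a barrier in electronic energy above the reactant at its lowest located minimum at ωB97M-V/def2-TZVP//B3LYP-D3(BJ)/def2-SVP in the gas phase that comes to 13.9 kcal/mol. Take zero-point energy on board and you reach a barrier in electronic energy with zero-point energy above the reactant at its lowest located minimum at ωB97M-V/def2-TZVP//B3LYP-D3(BJ)/def2-SVP in the gas phase that comes to 13.4 kcal/mol. What about the enthalpy? Next comes a barrier in enthalpy above the reactant at its lowest located minimum at ωB97M-V/def2-TZVP//B3LYP-D3(BJ)/def2-SVP in the gas phase that comes to 12.7 kcal/mol. And the free energy? For the same saddle point you have a barrier in free energy (harmonic, 1 atm) above the reactant at its lowest located minimum at ωB97M-V/def2-TZVP//B3LYP-D3(BJ)/def2-SVP in the gas phase that comes to 14.9 kcal/mol. Treat the low modes another way and you arrive at a barrier in free energy (low modes after Grimme, 1 atm) above the reactant at its lowest located minimum at ωB97M-V/def2-TZVP//B3LYP-D3(BJ)/def2-SVP in the gas phase that comes to 14.5 kcal/mol.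

One choice remains open to you. The standard state tells you the fixed concentration of dissolved species, or the fixed pressure of a gas, to which a free energy is referred. What happens when you switch that reference? The harmonic route now gives a barrier in free energy (harmonic, 1 M) above the reactant at its lowest located minimum at ωB97M-V/def2-TZVP//B3LYP-D3(BJ)/def2-SVP in the gas phase that comes to 14.9 kcal/mol. The other route gives a barrier in free energy (low modes after Grimme, 1 M) above the reactant at its lowest located minimum at ωB97M-V/def2-TZVP//B3LYP-D3(BJ)/def2-SVP in the gas phase that comes to 14.5 kcal/mol.

Where does the step lead? This step has a reaction energy in electronic energy between the minima at the two ends of the path at ωB97M-V/def2-TZVP//B3LYP-D3(BJ)/def2-SVP in the gas phase that comes to -3.8 kcal/mol. It also has a reaction energy in electronic energy between the minima at the two ends of the path at B3LYP-D3(BJ)/def2-SVP in the gas phase that comes to -5.5 kcal/mol.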